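I start with what is drawn. The diene is `CO[C:5]1=[CH:2][CH:9]=[CH:3]C1`, a five-membered ring. C5 bears the methoxy group and sits next to the ring methylene. C3 bears only hydrogen and sits on the other side of that methylene. The partner is `O=C[C:4](F)=[CH2:8]`. C4 bears the fluorine and the formyl group. C8 is a bare methylene end. The bonds C5-C8 and C3-C4 form. C5-C2, C9-C3 and C8-C4 each drop to a single bond. C2-C9 rises to a double bond. The reacting atoms form a ring of six at the saddle point, which is exo, with the enal s-cis. The product is `CO[C@]12C=C[C@H](C1)[C@](F)(C=O)C2`.

Before any number, the estimate from the structures. The forecaster reasoned that the methoxy group would push electron density toward C3. It thought C8 should be the electrophilic end of the enal. The forecaster concluded that this path would pair the mismatched ends, and it expected that to cost some barrier. It also expected a further cost from the exo approach and from building the quaternary C4. For the reaction energy, the forecaster argued that trading two pi bonds for two sigma bonds should release much energy. It thought the methoxy group would lose conjugation at the bridgehead.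

Now I need a convention: energies are given in electronic energy at ωB97M-V/def2-TZVP//B3LYP-D3(BJ)/def2-SVP in the gas phase, unless something else is named, and a barrier is counted from the separated molecules. I commit to the bare electronic number, and the calculation finds a barrier of 12.6 kcal/mol in electronic energy above the separated molecules at ωB97M-V/def2-TZVP//B3LYP-D3(BJ)/def2-SVP in the gas phase. The blind forecast of 17.0 kcal/mol for the barrier in electronic energy above the separated molecules at ωB97M-V/def2-TZVP//B3LYP-D3(BJ)/def2-SVP in the gas phase lies 4.4 kcal/mol over the calculated value. On the product side: the blind forecast of -32.0 kcal/mol for the reaction energy in electronic energy between the separate, relaxed molecules of the two sides at ωB97M-V/def2-TZVP//B3LYP-D3(BJ)/def2-SVP in the gas phase lies 2.4 kcal/mol under the calculated value.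

Next, the kind of energy. Zero-point energy is the vibrational energy that a molecule keeps even in its lowest state. With it the saddle point has a barrier of 14.2 kcal/mol in electronic energy with zero-point energy above the separated molecules at ωB97M-V/def2-TZVP//B3LYP-D3(BJ)/def2-SVP in the gas phase. The enthalpy step comes next: going from electronic energy to enthalpy at B3LYP-D3(BJ)/def2-SVP in the gas phase moves the barrier, counted from the separated molecules, by 0.8 kcal/mol, which counts as about the same. Then free energy, where I get a barrier of 27.7 kcal/mol in free energy (harmonic, 1 atm) above the separated molecules at ωB97M-V/def2-TZVP//B3LYP-D3(BJ)/def2-SVP in the gas phase. Changing the standard state leaves a barrier of 25.8 kcal/mol in free energy (harmonic, 1 M) above the separated molecules at ωB97M-V/def2-TZVP//B3LYP-D3(BJ)/def2-SVP in the gas phase. Treating the low modes separately, I note a barrier of 26.1 kcal/mol in free energy (low modes after Grimme, 1 M) above the separated molecules at ωB97M-V/def2-TZVP//B3LYP-D3(BJ)/def2-SVP in the gas phase.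

Finally the level, on fixed geometries: keeping the structures of the saddle point and of the minima on both sides as B3LYP-D3(BJ)/def2-SVP gave them, the barrier in electronic energy above the separated molecules in the gas phase is 6.6 kcal/mol at B3LYP-D3(BJ)/def2-SVP, 15.8 kcal/mol at B3LYP/6-31G(d), 6.2 kcal/mol at B3LYP-D3(BJ)/6-31G(d), 14.8 kcal/mol at ωB97X-D/def2-TZVP and 12.6 kcal/mol at ωB97M-V/def2-TZVP.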